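A: Start with what the forecaster had in hand. The reactant is `C[C@@H]1[N:8]=[CH:2]O[CH2:7]1`, a ring of five atoms holding an oxygen and a nitrogen, with a methyl group on the carbon next to N8. The product is `C[C@@H]1[NH:8][CH:2]=[O+][CH-:7]1`. The whole change reads `C[C@@H]1[N:8]=[CH:2]O[CH2:7]1>>C[C@@H]1[NH:8][CH:2]=[O+][CH-:7]1`.

B: And the bonds that must change?

A: H7 sits on C7, the ring carbon between the oxygen and the methyl-bearing carbon. C7-H7 breaks and N8-H7 forms. In the drawing C2-N8 drops to a single bond, the bond between C2 and the oxygen rises to a double bond, the oxygen takes a formal positive charge and C7 a formal negative one.

B: C7 and N8 share no bond, so the hydrogen has to cross the methyl-bearing carbon. Which ring does that make?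

A: A ring of four atoms: C7, the methyl-bearing carbon, N8 and H7. The forecaster reasoned that a hydrogen shift through so tight a ring should cost a very high barrier.

B: What did it expect of the product?

A: It expected a very unfavourable one, with a carbanion that only the neighbouring oxonium might stabilise, and a nitrogen that should have given up its imine conjugation. It also expected the methyl group to do next to nothing for the barrier. From that it reasoned that the barrier should stand well above the reaction energy.

B: And the look of the transition state?

A: With the product expected to lie so high, the forecaster reasoned that the transition state should be product-like, hence late. The hydrogen should already have moved well away from C7 and close to N8, the new bond somewhat longer than a normal amine bond but clearly formed in character.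

B: Then the calculation. Which level?

A: Everything comes from B3LYP-D3(BJ)/def2-SVP in the gas phase. At this level the path runs in one stage.

B: Geometry before energy. Where is the hydrogen at the saddle point?

A: The calculation gives N8-H7 at 1.29 Å and C7-H7 at 1.67 Å at the transition state. For reference, the ends of the path show C7-H7 measuring 1.10 Å at the reactant end of the path and N8-H7 measuring 1.01 Å at the product end of the path.

B: What do the bond orders say?

A: N8-H7 has come 58% of the way from its reactant to its product Wiberg bond order at the transition state, and C7-H7 has come 60% of the way from its reactant to its product Wiberg bond order. This level also gives a synchronicity of 0.98 at the transition state, and a Wiberg bond order (IAO basis) of 1.38 for C2-N8 at the transition state.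

B: Does C7 show a carbanion in the making?

A: The charges give C7 carrying an IAO charge of -0.07 e at the reactant end of the path and C7 carrying an IAO charge of -0.16 e at the transition state. The hydrogen itself appears with H7 carrying an IAO charge of 0.14 e.

B: Now the energies.

A: This level of theory gives a barrier of 80.9 kcal/mol in electronic energy above the minimum at the reactant end of the path. For the whole step it gives a reaction energy of 58.5 kcal/mol in electronic energy.

B: Then take the guesses one at a time. The energy?

A: On the height of the climb, the forecast of 70.0 kcal/mol for the barrier in electronic energy came out 10.9 kcal/mol too low.

B: The new bond to nitrogen?

A: On that length, the blind forecast of 1.28 Å for N8-H7 at the transition state came out 0.01 Å too short, which counts as a hit.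

B: The bond to carbon?

A: There the forecast of 1.50 Å for C7-H7 came out 0.17 Å too short.

B: And the character of the saddle point?

A: On that question, the blind forecast that the transition state would be late does not hold: this is a central transition state.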